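`O=c1o[cH:1][cH:5][cH:3][c:7]1Cl.CC(C)(C)[C:8]#[CH:6]>>CC(C)(C)[C:8]1=[CH:6][C@@H:1]2OC(=O)[C@@:7]1(Cl)[CH:3]=[CH:5]2`

`O=c1o[cH:1][cH:5][cH:3][c:7]1Cl.c1csc([C:8]#[CH:6])c1>>O=C1O[C@@H:1]2[CH:5]=[CH:3][C@@:7]1(Cl)[C:8](c1cccs1)=[CH:6]2`

As drawn, from left to right, either reaction is a Diels-Alder reaction of a 2-pyrone with an alkyne.

One group is all that changes between these two drawings. The tert-butyl member has a tert-butyl group on C8 of the alkyne, a carbon carrying three methyl groups. The 2-thienyl member has a 2-thienyl group on C8, a five-membered sulfur ring bonded through the carbon next to its sulfur. The other end of the alkyne, C6, carries a hydrogen in each member.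

The pyrone partner is the same in both. Its six-membered ring holds the ring oxygen, the carbonyl carbon and the four carbons C1, C5, C3 and C7. C1 is bonded to the ring oxygen, while C7 bears the chlorine and is bonded to the carbonyl carbon.

Two bonds form: C7-C8 and C1-C6. No bond breaks as drawn. In the ring, C7-C3 and C5-C1 each drop to a single bond, and C3-C5 rises to a double bond. The alkyne's C8-C6 triple bond becomes a double bond. The changed group therefore stands directly on a reacting atom, C8, which takes on the new bond to C7.

Each product is a bridged ring system with C1 and C7 as bridgeheads. Three two-atom bridges join them: C3-C5, C8-C6, and the ring oxygen with the carbonyl carbon. The chlorine stays on C7, and the varied group stays on C8, now an alkene carbon bonded to that bridgehead.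

One set of geometries, from the gas phase, serves both media; every barrier below is an electronic energy at B3LYP-D3(BJ)/def2-SVP; gaps of 1.0 kcal/mol or less are left uncalled; both members' barriers are counted from the separated molecules.

The tert-butyl member comes to a barrier of 17.6 kcal/mol in the gas phase, the 2-thienyl member to one of 12.2 kcal/mol; the 2-thienyl member's is the lower by 5.4 kcal/mol.

In a conductor-like polarizable continuum model of acetonitrile the barrier is 18.5 kcal/mol for the tert-butyl member and 13.1 kcal/mol for the 2-thienyl member, a gap of 5.4 kcal/mol with the 2-thienyl member as the lower.

Set against the gas phase, the conductor-like model of acetonitrile moves the tert-butyl member's barrier by +0.9 kcal/mol and the 2-thienyl member's by +0.9 kcal/mol; the gap, the 2-thienyl member's barrier less the tert-butyl member's, stays at -5.4 kcal/mol: no move, to the tenth.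

With 533 pairs of 315 reactions of this class counted, a single barrier moves by a median of 1.2 kcal/mol, the gap of a pair by a median of 0.5 kcal/mol, signs left aside; eight of ten gaps keep within 0.9 kcal/mol; where the gap is called in the gas phase, in 344 pairs, the order holds in the conductor-like model of acetonitrile in 308, turns in none and is too close to call in 36; this pair is one of those counted.

When a further pair of the class is taken up, carry the gap over from the gas phase to the conductor-like model of acetonitrile unchanged and allow 0.9 kcal/mol, which covers eight cases of ten; a single barrier is another matter: its median move, 1.2 kcal/mol, is at least twice the gap's, 0.5 kcal/mol; the 0.9 kcal/mol comes from the spread of the gaps' moves and holds nothing of the error of the continuum model.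

Here the gap moves by 0.0 kcal/mol and so lies within the 0.9 kcal/mol that eight of ten keep; the 2-thienyl member has the lower barrier in the gas phase and in the conductor-like model of acetonitrile alike: the order holds.

How often such an estimate holds was counted on some computed cases of the class; for further cases it may hold less often.

Outside that comparison, on the same geometries, the more reliable ωB97M-V/def2-TZVP gives gas-phase barriers of 24.4 kcal/mol for the tert-butyl member and 20.8 kcal/mol for the 2-thienyl member.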